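The first thought on seeing `CO[c:7]1[cH:5][cH:1]o[cH:3]1.Fc1cccc(C[CH:9]=[O:4])c1>>CO[C:7]1=[CH:5][C@@H:1]2O[C@H:3]1[O:4][C@H:9]2Cc1cccc(F)c1` goes to the methoxy group on the furan ring and to the aldehyde carbonyl across from it. As drawn, from left to right, this step is a hetero-Diels-Alder reaction of a diene with a heterodienophile. Partner A is `CO[c:7]1[cH:5][cH:1]o[cH:3]1`, which bears C1, C3, C5 and C7, and partner B is `[O:4]=[CH:9]Cc1cccc(F)c1`, which bears O4 and C9.

The drawn atoms can be read off directly. The ring oxygen of partner A links C1 and C3, C5 stands between C1 and C7, and C7 carries the methoxy group. Each of C1, C3 and C5 carries one hydrogen. In partner B the carbonyl joins C9 to O4, and a methylene group links C9 to the fluorinated benzene ring. In the product C1-C9 and C3-O4 are new bonds, so two bonds form and none breaks. C5-C7 rises to a double bond, which keeps the methoxy group on C7, and C1-C5, C7-C3 and C9-O4 drop to single bonds. C3 then bears two oxygen atoms, the ring oxygen and O4. The path treated here is the exo one, and at its transition state the reacting atoms form a ring of six atoms.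

The forecaster reasoned that the methoxy group would raise the occupied orbitals of the furan. It reasoned that density would gather at the ring termini. The carbonyl was thought to be the acceptor, and the forecaster judged its carbon to be the electrophilic site. The forecaster expected C1-C9 to run well ahead of C3-O4, since the carbonyl oxygen should close the ring only late. At the saddle point C1-C9 should already be short, while C3-O4 should still be long. The forecaster assumed that an aldehyde would be a poor partner for this ring. It reasoned that the furan would give up its ring stabilisation on reacting, and that the bicyclic product would be only modestly stable. The forecaster concluded that these costs would weigh on the free-energy barrier, and that the loss of translational and rotational entropy would add to them. The forecaster judged that a bond well formed beside one barely started would make for a central transition state.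

The geometry of the saddle point is the place to begin. The optimised structure has C1-C9 at 1.84 Å at the transition state, and the path goes on to C1-C9 at 1.57 Å at the product end of the path. The blind forecast of 2.05 Å for C1-C9 at the transition state was 0.21 Å too long. The other new bond shows C3-O4 at 2.06 Å and ends as C3-O4 at 1.44 Å at the product end of the path. The blind forecast of 2.45 Å for C3-O4 at the transition state was 0.39 Å too long.

The cost of reaching this geometry comes next. For the energies that concern it, here the level is PBE0-D3(BJ)/def2-TZVP//B3LYP-D3(BJ)/def2-SVP in the gas phase, energies are told in free energy (low modes after Grimme, 1 atm) and a barrier is measured from the separated molecules, save where something else is named. Both molecules must deform to take up their shapes at the saddle point, and the electronic distortion energy of partner B at B3LYP-D3(BJ)/def2-SVP in the gas phase, 22.3 kcal/mol, is smaller than that of partner A, 29.8 kcal/mol. Once deformed, the partners meet with an electronic interaction energy of -30.7 kcal/mol between the two distorted partners at the transition state at B3LYP-D3(BJ)/def2-SVP in the gas phase. The first figure for the climb is a barrier of 21.3 kcal/mol at B3LYP-D3(BJ)/def2-SVP in the gas phase, in electronic energy, above the separated molecules. The second figure is a barrier of 37.9 kcal/mol at PBE0-D3(BJ)/def2-TZVP//B3LYP-D3(BJ)/def2-SVP in the gas phase, in free energy (low modes after Grimme, 1 atm), above the separated molecules. The blind forecast of 32.0 kcal/mol for the barrier in free energy (low modes after Grimme, 1 atm) above the separated molecules at PBE0-D3(BJ)/def2-TZVP//B3LYP-D3(BJ)/def2-SVP in the gas phase was 5.9 kcal/mol too low. Past the saddle point, the path ends with a 12.3 kcal/mol reaction energy at PBE0-D3(BJ)/def2-TZVP//B3LYP-D3(BJ)/def2-SVP in the gas phase, in free energy (low modes after Grimme, 1 atm), between the separate, relaxed molecules of the two sides.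

Which pairing of frontier orbitals lies closer? The calculation places the HOMO of partner A at -5.9 eV at B3LYP-D3(BJ)/def2-SVP and the LUMO of partner B at -0.9 eV at B3LYP-D3(BJ)/def2-SVP. The gap from the HOMO of partner B to the LUMO of partner A at B3LYP-D3(BJ)/def2-SVP, 7.2 eV, is larger than the gap from the HOMO of partner A to the LUMO of partner B at B3LYP-D3(BJ)/def2-SVP, 5.0 eV.

The electronic picture of the saddle point needs two further measures, and by bond order is meant the Wiberg bond order in the IAO basis, by charge the IAO charge, at B3LYP-D3(BJ)/def2-SVP. The carbonyl carbon C9 carries 0.28 e on C9 at the reactant end of the path and then 0.13 e on C9 at the transition state. Its partner atom O4 carries -0.39 e on O4 at the reactant end of the path and then -0.51 e on O4 at the transition state. The ring terminus C3 carries -0.07 e on C3 at the reactant end of the path and then 0.13 e on C3 at the transition state.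

The old bonds can be taken one at a time. Within the ring, the saddle point has a C5-C7 bond order of 1.52, a C1-C5 bond order of 1.18 and a C7-C3 bond order of 1.19. The carbonyl bond stands at a C9-O4 bond order of 1.33. For the new bonds, the bond order of C3-O4 at the transition state, 0.35, is smaller than that of C1-C9, 0.62. C1-C9 has covered 66% of the way to its product bond order at the transition state, and C3-O4 has covered 38% of the way to its product bond order. Along the path the bonds change in one stage. The two forming bonds have made 52% of their change in bond order on average at the transition state. On the position of the saddle point along the path, the blind forecast that the transition state would be central holds: the saddle point is central.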